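Question: how high is the barrier for closing `CC(C)=CC#CN` to the three-membered ring of `CC1(C)C=C1[C-]=[NH2+]`, and what does the transition state look like?

The forecaster could see the two drawn structures, the bonds that change, and the method and medium to be used. It could see no energy, no distance and no bond order from the calculation. With labels the step reads `C[C:4](C)=[CH:9][C:7]#[C:8][NH2:1]>>C[C:4]1(C)[C:7]([C-:8]=[NH2+:1])=[CH:9]1`. C4 carries two methyl groups and is doubly bonded to C9. C9 is singly bonded to C7, C7 is triply bonded to C8, and C8 carries the amino nitrogen N1. In the product C4-C7 forms, so a ring of three atoms closes from C4, C9 and C7. The ring double bond is then drawn between C9 and C7, C4-C9 and C7-C8 drop to single bonds, N1-C8 rises to a double bond, C8 is drawn with a negative formal charge, and N1 is drawn with a positive one.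

From these structures the forecaster reasoned that the product should lie high above the reactant. It reasoned that a small unsaturated ring would be costly to build, and that separated charges should find poor support without a surrounding medium. The forecaster thought that the lone pair on N1 would help C8 take up the displaced electron pair, and that this help should ease the climb somewhat. It reasoned that this relief could make up for neither of the two costs. The forecaster argued that the two methyl groups would make it harder to bend C4 out of its alkene geometry, and that they should also support the positive character developing on that carbon. For a step of this kind the forecaster concluded that the saddle point should look like the product. The new bond was expected to be already close to its final ring length, with the ring geometry largely in place. The barrier was expected to follow from the height of the product.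

Now the calculation, beginning with the geometry. The reacting atoms form a ring of three atoms at the saddle point, which carries a single imaginary frequency of 440i cm-1. For the new bond the calculation gives a C4-C7 distance of 1.83 Å at the transition state, to be set against a C4-C7 distance of 1.55 Å at the product end of the path. On this length: the blind forecast of 1.85 Å for C4-C7 at the transition state is 0.02 Å longer than the calculated value and counts as a hit.

The next question is how far the bonding has moved. A word on terms: by bond order is meant the Wiberg bond order in the IAO basis, by charge the IAO charge, at B3LYP-D3(BJ)/def2-SVP. The calculation gives a C4-C7 bond order of 0.52 at the transition state, and C4-C7 has covered 62% of the way to its product bond order. Within the ring it gives a C9-C7 bond order of 1.51 and a C4-C9 bond order of 1.20. In the chain outside the ring it gives a C8-C7 bond order of 1.73 and an N1-C8 bond order of 1.43. As for the course of these changes, along the path the bonds change in one stage. On the position of the saddle point: the blind forecast that the transition state would be late holds: the saddle point is late.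

Last comes the energy, with its convention: barriers are counted from the minimum at the reactant end of the path; unless something else is named they are given in electronic energy, in the gas phase, at M06-2X/def2-TZVP//B3LYP-D3(BJ)/def2-SVP. For the product the calculation gives a 45.0 kcal/mol reaction energy in electronic energy between the minima at the two ends of the path at M06-2X/def2-TZVP//B3LYP-D3(BJ)/def2-SVP in the gas phase. For the climb to the saddle point it gives a barrier of 57.1 kcal/mol in electronic energy above the minimum at the reactant end of the path at M06-2X/def2-TZVP//B3LYP-D3(BJ)/def2-SVP in the gas phase. On the barrier: the blind forecast of 45.0 kcal/mol for the barrier in electronic energy above the minimum at the reactant end of the path at M06-2X/def2-TZVP//B3LYP-D3(BJ)/def2-SVP in the gas phase lies 12.1 kcal/mol under the calculated value.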